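Notes to self, starting from the drawn structures. In `C=N[C:3](C)=[CH2:7]`, C3 carries a methyl group and the nitrogen of a methylene imine unit, and it is double-bonded to the terminal methylene C7. In `C/[N:4]=[N:6]/[NH2:1]`, three nitrogens stand in a chain: N4 bears a methyl group and is double-bonded to N6, and N6 is joined to the amino end N1, which holds H1.

The product is `[H]/[N:1]=[N:6]/[N:4](C)[C:3](C)(N=C)[CH3:7]`. Reading across: N4-C3 forms and H1-C7 forms, while N1-H1 breaks. C3-C7 drops to a single bond, N6-N4 drops to a single bond, and N1-N6 rises to a double bond. So the hydrogen leaves one end of the nitrogen chain for C7, the other end of the chain attaches to C3, and the nitrogen-nitrogen double bond shifts along the chain. At the saddle point the reacting atoms H1, C7, C3, N4, N6 and N1 form a ring of six atoms. The geometries, saddle point and minima on both sides, come from B3LYP-D3(BJ)/def2-SVP; every other level is a single point on them.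

Open questions for later: how high is the barrier at the geometry's own level? What does each of the other levels give for this same step, and by how much does each stand apart from the first?

Convention before any number: energies are given in electronic energy at B3LYP-D3(BJ)/def2-SVP in the gas phase, unless something else is named, and a barrier is counted from the separated molecules.

For this step, the barrier in electronic energy above the separated molecules in the gas phase, always with the saddle point and the minima on both sides as optimised at B3LYP-D3(BJ)/def2-SVP, comes to 25.0 kcal/mol at B3LYP-D3(BJ)/def2-SVP, 33.8 kcal/mol at M06-2X/def2-TZVP and 33.8 kcal/mol at ωB97M-V/def2-TZVP.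

Now the differences, taken against the geometry's own level and in the same order of levels. For the first single-point level, in electronic energy in the gas phase, the change from B3LYP-D3(BJ)/def2-SVP to M06-2X/def2-TZVP//B3LYP-D3(BJ)/def2-SVP raises the barrier, counted from the separated molecules, by 8.8 kcal/mol. For the second, in electronic energy in the gas phase, the change from B3LYP-D3(BJ)/def2-SVP to ωB97M-V/def2-TZVP//B3LYP-D3(BJ)/def2-SVP raises the barrier, counted from the separated molecules, by 8.8 kcal/mol.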